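In `COC(=O)C[C:4]1=[CH:5][CH:3]=[CH:8][C@:2]1(C)[CH:6]=O>>COC(=O)C[C:4]1=[C:2](C)[C@@H:8]([CH:6]=O)[CH:3]=[CH:5]1`, C6-C8 forms and C6-C2 breaks. C6 is the carbon of a formyl group, and the drawing places it on C2 on the left and on C8 on the right. C2 and C8 are neighbours in a five-membered carbon ring, so the formyl group changes its seat by one ring position and stays whole: its carbon-oxygen double bond appears on both sides. The ring on the left runs through C2, C4, C5, C3 and C8 in that order, with double bonds between C4 and C5 and between C3 and C8. C2 is the saturated ring atom there. It carries the methyl group and the formyl group beside its two ring neighbours, and it is a quaternary stereocentre. C4 carries a methylene group that leads to the methyl ester, and C3, C5 and C8 each carry one hydrogen.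

Counting valences gives the remaining changes. With C6 gone, C2 has three substituents and needs another bond within the ring: C2-C4 rises to a double bond. C4 can keep only one double bond, and C5-C4 drops to a single bond. C5 then has a free valence, and C3-C5 rises to a double bond. C3 in turn gives up its double bond to C8: C8-C3 drops to a single bond. C8 takes up C6 at that free valence and ends with its hydrogen, the formyl group and two ring neighbours, as a new stereocentre. One bond forms, one breaks and four change order. The methyl group stays on C2 and the side chain stays on C4. Both structures are neutral isomers with a five-membered ring and two ring double bonds. How high is the saddle point between them?

No structure was relaxed in a solvent: each number there rests on single points at the gas-phase geometries and is set against the gas phase; energies are electronic, at B3LYP-D3(BJ)/def2-SVP, the barrier counted from the minimum at the reactant end of the path; 0.5 kcal/mol or less counts as about the same. For the passage of the formyl group from C2 to C8 the calculation gives a barrier of 14.6 kcal/mol in the gas phase. In the conductor-like model acetonitrile leaves the barrier unchanged to the tenth of a kcal/mol and toluene leaves it unchanged to the tenth of a kcal/mol: both count as about the same as in the gas phase. In SMD acetonitrile lowers the barrier by 0.3 kcal/mol and toluene lowers it by 0.4 kcal/mol: both count as about the same as in the gas phase. For each solvent the two continuum models, the conductor-like one and SMD, give barriers within 0.5 kcal/mol of each other. The charges are IAO charges. The labelled atoms are C2, C3, C4, C5 and C8 of the ring as drawn and the formyl carbon C6; at them C6-C8 forms, C6-C2 breaks, C2-C4 and C3-C5 rise to double bonds, and C8-C3 and C5-C4 drop to single bonds. At the transition state the labelled atoms bear about as much charge, signs aside, as at the reactant end of the path. Take 100 steps computed alike whose labelled atoms bear about as much charge, signs aside, at the transition state: acetonitrile in the conductor-like model lowers the barrier in 46 of them, leaves it about the same in 36 and raises it in 18; this step is among the 36 with about the same barrier; in SMD acetonitrile leaves this step's barrier about the same.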